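Start with the diene, `CS(=O)(=O)/[CH:1]=[CH:8]/[CH:7]=[CH2:5]`. A methylsulfonyl group stands on its terminal carbon C1, and the other terminus, C5, is a methylene end. Between them lie C8 and C7, each bearing one hydrogen, with C8-C1 and C5-C7 drawn as double bonds and C7-C8 as a single bond. The partner, `N#C/[CH:4]=[CH:6]\C#N`, is a dienophile with one double bond, C4-C6. A cyano group stands on C4 and another on C6, and the two are cis across that double bond. Of the four carbons that will be joined, C1, C4 and C6 carry a substituent, and C5 carries none.

Which bonds must change? C5-C4 forms and C1-C6 forms, and a ring of six atoms closes: C1, C8, C7, C5, C4 and C6. In the same step C7-C8 rises to a double bond, while C5-C7, C8-C1 and C4-C6 each drop to a single bond.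

Where then is the fork? Both paths change the same bonds, and they go by two names, endo and exo. The endo path leads to `CS(=O)(=O)[C@@H:1]1[CH:8]=[CH:7][CH2:5][C@H:4](C#N)[C@@H:6]1C#N`, the exo path to `CS(=O)(=O)[C@H:1]1[CH:8]=[CH:7][CH2:5][C@H:4](C#N)[C@@H:6]1C#N`. These two products have the same atoms joined in the same order, and they differ in the configuration at C1, the carbon with the sulfonyl group.

What would the structures lead one to expect of the two barriers? The forecaster reasoned that the paths would differ through contacts between substituents. The forecaster mistakenly pictured the endo approach as one that would keep the cyano groups away from the sulfonyl group, when in fact it sets them cis to that group on the new ring. From that picture, the forecaster argued that the exo approach would bring the cyano group on C6 close to the sulfonyl group. The forecaster thought that this contact would be mildly repulsive because the sulfonyl oxygens and the cyano nitrogen would all carry partial negative charge. To the forecaster, the endo path would also gain from a weak overlap of the nitrile pi system with C7 and C8. The forecaster expected that the endo path would have the lower barrier.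

What follows is electronic energy at ωB97M-V/def2-TZVP on geometries from B3LYP-D3(BJ)/def2-SVP in the gas phase wherever nothing else is named, with each barrier counted from the separated molecules. The blind forecast that the endo path would have the lower barrier does not hold: the barrier in electronic energy above the separated molecules at ωB97M-V/def2-TZVP//B3LYP-D3(BJ)/def2-SVP in the gas phase on the endo path, 18.5 kcal/mol, and that on the exo path, 18.6 kcal/mol, are about the same.

How far apart do the two barriers stand in the calculation? The barrier in electronic energy above the separated molecules at ωB97M-V/def2-TZVP//B3LYP-D3(BJ)/def2-SVP in the gas phase of the exo path and that of the endo path lie 0.1 kcal/mol apart, which counts as about the same. The endo path and the exo path lie too close to name a winner.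

Next comes the transition state itself, with a ring of six reacting atoms on each path. How far have the changing bonds come there? Bond orders are Wiberg bond orders in the IAO basis, at B3LYP-D3(BJ)/def2-SVP. The transition state is early in both paths.

The two forming bonds are the ones to follow on each path. How do C5-C4 and C1-C6 compare? C5-C4 and C1-C6 are about equally far along at the endo transition state, and at the exo transition state, C5-C4 and C1-C6 are about equally far along. Set side by side, the two paths are about the same in the mean share of their change in bond order that the two forming bonds have made, the share of its change in bond order that C5-C4 has made, the share of its change in bond order that C1-C6 has made and the synchronicity, all at the transition state.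

The calculation also carries barriers from the level of the geometries. The first of them is a 10.7 kcal/mol barrier in electronic energy above the separated molecules at B3LYP-D3(BJ)/def2-SVP in the gas phase on the endo path. Beside it stands a 10.1 kcal/mol barrier in electronic energy above the separated molecules at B3LYP-D3(BJ)/def2-SVP in the gas phase on the exo path. The barrier in electronic energy above the separated molecules at B3LYP-D3(BJ)/def2-SVP in the gas phase on the endo path, 10.7 kcal/mol, and that on the exo path, 10.1 kcal/mol, are about the same.

What remains is the pair of products at the end of the two paths. The first product comes with a reaction energy on the endo path of -47.5 kcal/mol in electronic energy between the separate, relaxed molecules of the two sides at ωB97M-V/def2-TZVP//B3LYP-D3(BJ)/def2-SVP in the gas phase. The second comes with a reaction energy on the exo path of -48.1 kcal/mol in electronic energy between the separate, relaxed molecules of the two sides at ωB97M-V/def2-TZVP//B3LYP-D3(BJ)/def2-SVP in the gas phase. The reaction energy in electronic energy between the separate, relaxed molecules of the two sides at ωB97M-V/def2-TZVP//B3LYP-D3(BJ)/def2-SVP in the gas phase on the endo path, -47.5 kcal/mol, and that on the exo path, -48.1 kcal/mol, are about the same.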